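On seeing `[CH2:6]=[NH+:5][CH2-:4].CN(C)[CH:7]=[CH2:2]>>CN(C)[C@@H:7]1[CH2:4][NH:5][CH2:6][CH2:2]1`, the forecaster reasoned that both molecules were rich in electrons and that neither frontier orbital pairing would stand out. As drawn, from left to right, this step is a 1,3-dipolar cycloaddition of an azomethine ylide to an alkene. Partner A is `[CH2:6]=[NH+:5][CH2-:4]`, which bears C4, N5 and C6, and partner B is `[CH2:2]=[CH:7]N(C)C`, which bears C2 and C7. Two new bonds must form, C6-C2 and C4-C7, and the product is a five-membered ring with the dimethylamino group on C7.

The forecaster argued that the poor electronic match should push the barrier up somewhat. It reasoned that the reactivity of partner A and the energy released by the step should hold the barrier down. The forecaster judged C7 to be the more substituted end of partner B, with the smaller orbital coefficient. It argued that C2 should bond more readily to C6, which it mistakenly pictured as the end of partner A poorer in electrons (the two ends are in fact equivalent by resonance). C6-C2 should therefore be the shorter bond at the transition state, and C4-C7 should be the longer. The forecaster concluded that the transition state would come early because the step should release so much energy. Both forming bonds should still be long there.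

A sceptic starts with the path itself. Is there one saddle point between the two ends, or more? The path runs in one stage, through a saddle point with a single imaginary frequency of 403i cm-1.

How wide is the gap across each forming bond at that point? The optimised structure has C6-C2 measuring 2.38 Å at the transition state. The forecast of 2.20 Å for C6-C2 proved 0.18 Å too short. The second bond needs its own check, and there the structure has C4-C7 measuring 2.43 Å. The forecast of 2.50 Å for C4-C7 proved 0.07 Å too long, which counts as a hit. A length needs an end point to be read against, and the finished ring has C6-C2 measuring 1.55 Å at the product end of the path and C4-C7 measuring 1.55 Å.

What does it cost to reach that geometry? The terms of any energy have to be fixed beforehand: unless the sentence names something else, read every energy as electronic energy at ωB97M-V/def2-TZVP on geometries from B3LYP-D3(BJ)/def2-SVP in the gas phase and every barrier as measured from the complex of the two partners. The price of reshaping each molecule is the natural place to begin, and the calculation charges 9.5 kcal/mol of electronic energy to distort partner A into its transition-state shape at B3LYP-D3(BJ)/def2-SVP in the gas phase. Partner B asks for 7.2 kcal/mol of electronic energy to distort partner B into its transition-state shape at B3LYP-D3(BJ)/def2-SVP in the gas phase. Against these stands an electronic interaction energy of -12.5 kcal/mol between the two distorted partners at the transition state at B3LYP-D3(BJ)/def2-SVP in the gas phase. The 9.5 kcal/mol of electronic energy to distort partner A, the 7.2 kcal/mol of electronic energy to distort partner B and the electronic interaction energy of -12.5 kcal/mol between them add up to the barrier of 4.2 kcal/mol in electronic energy above the separated molecules at B3LYP-D3(BJ)/def2-SVP in the gas phase. How high is the barrier that the forecast spoke of? The calculation gives a 13.3 kcal/mol barrier in electronic energy above the complex of the two partners at ωB97M-V/def2-TZVP//B3LYP-D3(BJ)/def2-SVP in the gas phase. The blind forecast of 11.0 kcal/mol for the barrier in electronic energy above the complex of the two partners at ωB97M-V/def2-TZVP//B3LYP-D3(BJ)/def2-SVP in the gas phase proved 2.3 kcal/mol too low.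

What lies at the far end of the path? The step closes with a reaction energy that comes to -58.4 kcal/mol in electronic energy between the minima at the two ends of the path at ωB97M-V/def2-TZVP//B3LYP-D3(BJ)/def2-SVP in the gas phase.

The remaining question is how far the bonds have changed at the saddle point, and that requires a definition: bond orders are Wiberg bond orders in the IAO basis and charges are IAO charges, at B3LYP-D3(BJ)/def2-SVP. The new bonds stand at C6-C2 with a bond order of 0.31 at the transition state and C4-C7 with a bond order of 0.28. Inside the two partners the calculation has C6-N5 with a bond order of 1.33, N5-C4 with a bond order of 1.30 and C2-C7 with a bond order of 1.56. C6-C2 has covered 31% of the way to its product bond order, and C4-C7 has covered 29% of the way to its product bond order. The two forming bonds have made 30% of their change in bond order on average. The blind forecast that the transition state would be early holds: this is an early transition state.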